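Which bonds change when this four-membered ring gives two ketenes, and how far does its barrier depend on the kind of calculation?

Let us go through it patiently, beginning with the groups at the reacting atoms in the reaction as drawn, `C/C(Br)=[C:6]1\[CH2:8][C:4](=O)[O:2]1>>CC(Br)=[C:6]=[O:2].O=[C:4]=[CH2:8]`. C6 carries a double bond out of the ring to an unlabelled carbon, and that carbon bears a methyl group and a bromine atom. C8 is a methylene group standing between C6 and C4. C4 is a carbonyl carbon: it carries a doubly bonded oxygen outside the ring, and it is joined to C8 and to the ring oxygen O2. O2 links C4 to C6, so C6, C8, C4 and O2 make up a four-membered ring.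

The step drawn here, read from left to right, is a [2+2] cycloreversion of a 4-alkylidene beta-lactone to two ketenes.

Two bonds of the ring break: C8-C6 and C4-O2. They share no atom, so the ring divides into two pairs of neighbours, with O2 staying on C6 and C8 staying on C4. The remaining ring bonds are O2-C6 and C8-C4, and each rises to a double bond. The pair C6 and O2 leaves as `CC(Br)=[C:6]=[O:2]`: C6 now bears a double bond to O2 beside its double bond to the carbon with the methyl group and the bromine atom. The pair C8 and C4 leaves as `O=[C:4]=[CH2:8]`: C4 now bears a double bond to C8 beside its carbonyl oxygen, and C8 is a methylene end.

Both barriers are electronic energies in the gas phase, counted from the reactant at its lowest located minimum, on geometries from B3LYP-D3(BJ)/def2-SVP. This step's barrier reads 50.4 kcal/mol at B3LYP/def2-SVP and 49.2 kcal/mol at B3LYP-D3(BJ)/def2-SVP, a move by -1.2 kcal/mol. Over 55 steps of the class, computed alike, that change has a median of -1.3 kcal/mol; its middle eight tenths run from -1.8 kcal/mol to -0.9 kcal/mol: this step lies inside that span. The barrier at B3LYP/def2-SVP with the class's median added came within 0.5 kcal/mol of the barrier at B3LYP-D3(BJ)/def2-SVP in eight of ten or more of these steps: allow for as much on a next step of the class. This step's own sum, 49.1 kcal/mol, misses its barrier at B3LYP-D3(BJ)/def2-SVP by 0.1 kcal/mol: within the allowance; with nothing added the two barriers lie 1.2 kcal/mol apart; this step is itself among the 55 steps counted.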